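`C=CC[N+:3](=[CH2:9])[O-:4].C[C:5](C(F)(F)F)=[CH2:8]>>C=CC[N:3]1[CH2:9][CH2:8][C@@:5](C)(C(F)(F)F)[O:4]1`

`C=CC[N+:3](=[CH2:9])[O-:4].CO[C:5](C)=[CH2:8]>>C=CC[N:3]1[CH2:9][CH2:8][C@@:5](C)(OC)[O:4]1`

Read from left to right, both reactions drawn here are of one class: each is a 1,3-dipolar cycloaddition of a nitrone to an alkene.

The trifluoromethyl member and the methoxy member share one nitrone: N3 carries a formal positive charge, an allyl group, a double bond to the methylene carbon C9 and the formally negative oxygen O4. The allyl group lies outside the drawn bond changes, and its carbon-carbon double bond stands unchanged in the product. The alkene partner in each member has a methylene end, C8, doubly bonded to C5, and C5 carries a methyl group in both. The bond changes are the same in both reactions: C9-C8 forms between the two methylene carbons, and O4-C5 forms between the nitrone oxygen and the substituted alkene carbon. C9-N3 and C8-C5 each drop to a single bond. The one group that differs stands on C5: a trifluoromethyl group, bonded through its carbon, in the trifluoromethyl member, and a methoxy group, bonded through its oxygen, in the methoxy member. It sits directly on an atom that gains a bond in the reaction. Each product is a neutral isoxazolidine, a five-membered ring with the ring atoms N3, C9, C8, C5 and O4. The allyl group stays on N3, and C5 bears O4, C8, the methyl group and the varied group.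

Both members' barriers are counted from the separated molecules; the kind of energy and the medium stay the same throughout: electronic energy, in the gas phase; the geometries come from B3LYP-D3(BJ)/def2-SVP for both levels; no lower barrier is named where the two lie within 1.0 kcal/mol. Each member's transition state is the endo one; the exo paths are not compared here. Endo and exo go by the alkene's methyl group here, and not by its trifluoromethyl or ether group.

The barriers at B3LYP/def2-SVP are 15.1 kcal/mol for the trifluoromethyl member and 15.6 kcal/mol for the methoxy member, a gap of 0.5 kcal/mol: too close to call.

At B3LYP-D3(BJ)/def2-SVP the barrier is 6.1 kcal/mol for the trifluoromethyl member and 7.9 kcal/mol for the methoxy member; between the two lies a gap of 1.8 kcal/mol, the trifluoromethyl member being the lower.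

The trifluoromethyl member's barrier moves by -9.0 kcal/mol from B3LYP/def2-SVP to B3LYP-D3(BJ)/def2-SVP, the methoxy member's by -7.7 kcal/mol; the gap, the methoxy member's barrier less the trifluoromethyl member's, goes from +0.5 kcal/mol to +1.8 kcal/mol: a move of 1.3 kcal/mol.

Taking the counted pairs of the class together, 161 pairs of 208 reactions, the same change of level moves a barrier by 8.5 kcal/mol in the median and a pair's gap by 0.6 kcal/mol, sizes without sign; eight of ten gaps move by 1.1 kcal/mol or less; of the 95 pairs whose gap is called at B3LYP/def2-SVP, the order at B3LYP-D3(BJ)/def2-SVP is the same in 84, the reverse in none and too close to call in 11; the count takes in this pair too.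

Turning to a further pair of the class, what the gap is at B3LYP/def2-SVP serves as the estimate at B3LYP-D3(BJ)/def2-SVP, and eight of ten stay within 1.1 kcal/mol of that; a barrier by itself moves by 8.5 kcal/mol in the median, at least twice as far as a gap (0.6 kcal/mol); none of these numbers says how accurate either level is.

This pair's gap moves by 1.3 kcal/mol, beyond the allowance of 1.1 kcal/mol; too close to call at B3LYP/def2-SVP, the pair's order is called at B3LYP-D3(BJ)/def2-SVP: the trifluoromethyl member has the lower barrier.

How often such an estimate holds was counted on some computed cases of the class; for further cases it may hold less often.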